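Look at the molecule on the board, `F/[C:6]([CH3:9])=[CH:4]/[CH:2]=[CH:1]\[CH:3]=[CH:5]\F`, and read what sits around the reacting atoms. C9 is a methyl carbon, and H9 is one of its three hydrogens. C9 is bonded to C6, and C6 carries a fluorine. From C6 the chain runs through C4, C2, C1 and C3 to C5, with double bonds at C6-C4, C2-C1 and C3-C5. C5 stands at the other end and carries the second fluorine. C1 lies inside the chain and carries one hydrogen and no fluorine.

Where can H9 go? You have two rival paths from this same reactant. Here is the one-seven hydrogen shift to ZZ-triene: `F/[C:6]([CH3:9])=[CH:4]/[CH:2]=[CH:1]\[CH:3]=[CH:5]\F>>F[C:6](=[CH2:9])/[CH:4]=[CH:2]\[CH:1]=[CH:3]/[CH2:5]F`. H9-C5 forms and H9-C9 breaks. C9-C6, C4-C2 and C1-C3 each rise to a double bond, and C6-C4, C2-C1 and C3-C5 each drop to a single bond. All three double bonds of the chain shift by one position. In the product C5 carries its fluorine and two hydrogens, and C9 is a methylene end on C6.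

And the other path? It is the one-five hydrogen shift to EZ-triene: `F/C=C/[CH:1]=[CH:2]\[CH:4]=[C:6](\F)[CH3:9]>>F/C=C/[CH2:1]/[CH:2]=[CH:4]\[C:6](F)=[CH2:9]`. H9-C1 forms and H9-C9 breaks. C9-C6 and C4-C2 each rise to a double bond, and C6-C4 and C2-C1 each drop to a single bond. The double bond that carries the second fluorine stays in place. In this product C1 carries two hydrogens. Both paths break the same bond. They part at the carbon that takes up H9.

What would you expect from the structures alone? Take the reasoning of a forecaster who saw no computed number. The forecaster reasoned that the shift to C5 would let H9 travel on a nearly linear path between the two carbons. It reasoned that the chain would bend gently there. The forecaster pictured the whole chain wound into a helix for that shift. It thought that the shift to C1 would force a sharper bend and a compressed transfer. It judged that this advantage would be large. The shift to C5 should pay a toll for twisting an extra internal single bond out of the extended reactant. The fluorine on C6 should act identically on both paths. The fluorine on C5 should cost the shift to C5 a little. The forecaster expected that the shift to C5 would keep the lower barrier after this balance. It guessed a size for the gap as well.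

What follows is electronic energy at ωB97M-V/def2-TZVP on geometries from B3LYP-D3(BJ)/def2-SVP in the gas phase wherever nothing else is named, with each barrier counted from the reactant at its lowest located minimum. On the order of the two paths: the blind forecast that the one-seven hydrogen shift to ZZ-triene path would have the lower barrier holds: the barrier in electronic energy above the reactant at its lowest located minimum at ωB97M-V/def2-TZVP//B3LYP-D3(BJ)/def2-SVP in the gas phase on the one-five hydrogen shift to EZ-triene path, 45.9 kcal/mol, is higher than that on the one-seven hydrogen shift to ZZ-triene path, 32.8 kcal/mol. The blind forecast of 6.0 kcal/mol for the gap by which the one-seven hydrogen shift to ZZ-triene path would lie below the other, both barriers taken in electronic energy above the reactant at its lowest located minimum at ωB97M-V/def2-TZVP//B3LYP-D3(BJ)/def2-SVP in the gas phase, came out 7.1 kcal/mol too small.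

Now set the two paths side by side. The one-seven hydrogen shift to ZZ-triene path is favoured over the one-five hydrogen shift to EZ-triene path, of the paths computed. Barrier to barrier, the barrier in electronic energy above the reactant at its lowest located minimum at ωB97M-V/def2-TZVP//B3LYP-D3(BJ)/def2-SVP in the gas phase of the one-seven hydrogen shift to ZZ-triene path lies 13.1 kcal/mol below that of the one-five hydrogen shift to EZ-triene path.

What does each transition state look like? Charges are IAO charges and bond orders are Wiberg bond orders in the IAO basis, at B3LYP-D3(BJ)/def2-SVP. Take the one-seven hydrogen shift to ZZ-triene path, where H9-C5 stands at 51% of its change in bond order at the transition state of the one-seven hydrogen shift to ZZ-triene path. H9-C9 and H9-C5 are about equally far along at the transition state of the one-seven hydrogen shift to ZZ-triene path. Turn to the one-five hydrogen shift to EZ-triene path: H9-C1 stands at 48% of its change in bond order at the transition state of the one-five hydrogen shift to EZ-triene path. At the transition state of the one-five hydrogen shift to EZ-triene path, H9-C9 and H9-C1 are about equally far along.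

How do the two saddle points sit between reactant and product? The transition state is central in both paths. And at the carbon that lets H9 go? The two paths are about the same in the share of its change in bond order that H9-C9 has made, the charge on H9 and the charge on C9, all at the transition state. At the carbons that take up H9, the calculation shows C5 with a charge of 0.09 e at the transition state of the one-seven hydrogen shift to ZZ-triene path and C1 with a charge of -0.22 e at the transition state of the one-five hydrogen shift to EZ-triene path.

The two products come next: the reaction energy in electronic energy between the separate, relaxed molecules of the two sides at ωB97M-V/def2-TZVP//B3LYP-D3(BJ)/def2-SVP in the gas phase on the one-seven hydrogen shift to ZZ-triene path, 6.9 kcal/mol, is lower than that on the one-five hydrogen shift to EZ-triene path, 8.2 kcal/mol. A second pair of barriers stands beside all this: the barrier in electronic energy above the reactant at its lowest located minimum at B3LYP-D3(BJ)/def2-SVP in the gas phase on the one-seven hydrogen shift to ZZ-triene path, 26.9 kcal/mol, is lower than that on the one-five hydrogen shift to EZ-triene path, 44.3 kcal/mol.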